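When this nitrogen chain meets the alkyne, which bonds change, and how high is the barrier from one setting of the calculation to the next?

The ring in which the bonds change holds five atoms at the saddle point, and they come from this reaction: `C/[N:9]=[N+:1](\C)[N-:7]c1cccc(F)c1.FC(F)(F)[C:6]#[CH:5]>>C[N:9]1[N:1](C)[N:7](c2cccc(F)c2)[CH:5]=[C:6]1C(F)(F)F`. Start with the left-hand partner. It is an open chain of three nitrogens, N9, N1 and N7. N9 carries a methyl group and is drawn with a double bond to N1. N1 carries the second methyl group and the formal positive charge. N7 carries the formal negative charge and the fluorophenyl group, whose fluorine stands meta to the nitrogen. Now take the other partner. C5 and C6 are joined by a triple bond; C5 carries a hydrogen and C6 carries the trifluoromethyl group. The ends of the chain are N9 and N7, and the ends of the triple bond are C5 and C6.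

Now read across to the right-hand side. N9-C6 forms, and N7-C5 forms. N9 is thus bound to the carbon with the trifluoromethyl group, and N7 to the carbon with the hydrogen. N9-N1 drops to a single bond, and C6-C5 drops to a double bond. The product as drawn has no formal charges, and each of its three nitrogens carries three single bonds. Three nitrogens and two carbons now make up a closed five-membered ring. Both new bonds belong to this step, so the next question is the height of that step.

No structure was relaxed in a solvent: each number there rests on single points at the gas-phase geometries and is set against the gas phase; energies are electronic, at B3LYP-D3(BJ)/def2-SVP, the barrier counted from the complex of the two partners; 0.5 kcal/mol or less counts as about the same. The calculation assigns this step a barrier of 15.8 kcal/mol in the gas phase. The conductor-like model leaves the barrier unchanged to the tenth of a kcal/mol in acetonitrile and leaves it unchanged to the tenth of a kcal/mol in toluene: both count as about the same as in the gas phase. At the saddle point, N9, N1, N7, C5 and C6 are the five atoms of the ring. SMD lowers the barrier by 0.2 kcal/mol in acetonitrile and lowers it by 0.4 kcal/mol in toluene: both count as about the same as in the gas phase. The trifluoromethyl group stands on C6 on both sides of the reaction, and the hydrogen stands on C5. Which of the two continuum models is used, the conductor-like one or SMD, moves the barrier by no more than 0.5 kcal/mol for either solvent. By charge is meant the IAO charge. The labelled atoms are N9, N1 and N7 of the nitrogen chain and C5 and C6 of the alkyne; at them N9-C6 and N7-C5 form, N9-N1 drops to a single bond, and C6-C5 drops to a double bond. The labelled atoms bear 0.19 e less charge, whatever its sign, at the transition state than at the reactant end of the path. In every 100 steps computed alike whose labelled atoms bear over 0.10 e less charge, signs aside, at the transition state, acetonitrile in the conductor-like model lowers the barrier in 31, raises it in 33 and leaves it about the same in 36: this step belongs to the 36 with about the same barrier; in SMD acetonitrile leaves this step's barrier about the same.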